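`O=[C:2]1[CH2:9][C@@H:3](C2CC2)[O:6]1>>O=[C:2]=[O:6].C1CC1[CH:3]=[CH2:9]`

`O=[C:2]1[CH2:9][C@H:3](c2ccncc2)[O:6]1>>O=[C:2]=[O:6].c1cc([CH:3]=[CH2:9])ccn1`

The two reactions shown share their class: either one, taken from left to right as drawn, is a loss of carbon dioxide from a beta-lactone ([2+2] cycloreversion to an alkene).

Common to the cyclopropyl member and the 4-pyridyl member is the left-hand side: one molecule built on a four-membered ring of C2, C9, C3 and O6, in which C2 also carries a carbonyl oxygen and C9 is a methylene carbon. The right-hand side of each reaction holds two separate molecules: carbon dioxide, which contains C2 and O6, and an alkene, which contains C3 and C9. Two ring bonds are gone on the right-hand side, C9-C2 and C3-O6, and with them the ring. The two ring bonds that remain each become double: C9-C3 rises to a double bond in the alkene, and O6-C2 rises to a double bond in carbon dioxide. The one group changed is the substituent on C3. In the cyclopropyl member it is a three-membered carbon ring, joined through one of its carbons. In the 4-pyridyl member it is a six-membered ring containing one nitrogen, joined through the carbon opposite that nitrogen. On both sides of each reaction this group sits directly on C3, an atom whose bonds change, and on the right-hand side it is a substituent of the alkene.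

The structures of reactants and products were optimised once, in the gas phase, and both media use them; what is compared throughout is the electronic reaction energy at B3LYP-D3(BJ)/def2-SVP; both reaction energies are defined alike: the difference between the separate, relaxed molecules of the two sides, with the left-hand side subtracted; lower means further towards the negative; at 1.0 kcal/mol or less apart, two reaction energies are too close to call.

In the gas phase the reaction energy of the cyclopropyl member is -8.2 kcal/mol and that of the 4-pyridyl member -11.8 kcal/mol: a difference of 3.6 kcal/mol, and the 4-pyridyl member lies lower.

For the reaction energy in a conductor-like polarizable continuum model of acetonitrile the calculation returns -5.7 kcal/mol for the cyclopropyl member and -9.1 kcal/mol for the 4-pyridyl member: a difference of 3.4 kcal/mol, and the 4-pyridyl member lies lower.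

The difference, the 4-pyridyl member's reaction energy less the cyclopropyl member's, is itself a reaction energy: that of a formal exchange, the 4-pyridyl member's reaction run forwards and the cyclopropyl member's run backwards.

The shifts from the gas phase to the conductor-like model of acetonitrile are +2.5 kcal/mol (the cyclopropyl member) and +2.7 kcal/mol (the 4-pyridyl member): the difference goes from -3.6 kcal/mol to -3.4 kcal/mol, a change of 0.2 kcal/mol.

Within the class (196 counted pairs from 106 reactions), one reaction energy shifts by 2.7 kcal/mol and a pair's difference by 0.6 kcal/mol (median sizes); in eight pairs out of ten the difference changes by 1.0 kcal/mol at most; a lower member can be named in the gas phase in 140 pairs: in the conductor-like model of acetonitrile the same member is lower in 120, the other in none, and the call is too close in 20; the pairs counted for the class include this pair.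

For a pair of the class that was not counted, the difference in the gas phase serves as the estimate in the conductor-like model of acetonitrile, to within 1.0 kcal/mol eight times out of ten; the lower member stays the lower in 120 of 140 pairs that can be ranked; a difference changes by 0.6 kcal/mol in the median, a reaction energy on its own shifts by 2.7 kcal/mol: at least twice as much; the 1.0 kcal/mol reflects how the differences scatter, not how accurate the continuum model is.

This pair: a change of 0.2 kcal/mol in the difference, within the 1.0 kcal/mol that covers eight pairs in ten; in the gas phase as in the conductor-like model of acetonitrile, the lower reaction energy belongs to the 4-pyridyl member.

How often such an estimate holds was counted on some computed cases of the class; for further cases it may hold less often.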